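`C=C[N:2]=[N+:9]=[N-:6].C[C:1]#[C:8]c1ccccn1>>C=C[n:2]1[n:9][n:6][c:1](C)[c:8]1-c1ccccn1`

`C=C[N:2]=[N+:9]=[N-:6].C[C:1]#[C:8]c1cccnc1>>C=C[n:2]1[n:9][n:6][c:1](C)[c:8]1-c1cccnc1`

The two reactions drawn here belong to one class: read from left to right, each is a 1,3-dipolar cycloaddition of an azide to an alkyne.

What stays the same in the 2-pyridyl member and the 3-pyridyl member is the azide: a chain of three nitrogens, N2, N9 and N6, with a vinyl group bonded to N2. Also the same is the core of the alkyne: a carbon-carbon triple bond, C1-C8, with a methyl group on C1. The chemistry at these atoms is shared by both reactions. N2 forms a new bond to C8, and N6 forms a new bond to C1. That makes two new bonds. No bond breaks as drawn: N9 stays joined to N6, and C1 stays joined to C8, and both links end up inside the new ring.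

The one group that is changed is the pyridine ring on C8, an atom that gains a bond. A ring carbon of the pyridine is what is bonded to C8. In the 2-pyridyl member, the ring nitrogen stands directly beside that carbon. In the 3-pyridyl member, a second ring carbon stands between them.

Each product is a triazole, a five-membered ring of three nitrogens and two carbons. Going round it, the ring atoms are N2, N9, N6, C1 and C8, with the vinyl group on N2, the methyl group on C1 and the pyridine ring on C8.

Electronic energy and the gas phase apply to every barrier here; each structure is the one optimised at B3LYP-D3(BJ)/def2-SVP, whatever the level of its energy; both members' barriers are counted from the separated molecules; two barriers that lie 1.0 kcal/mol or less apart count as too close to call.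

The barriers at B3LYP/def2-SVP are 20.1 kcal/mol for the 2-pyridyl member and 22.0 kcal/mol for the 3-pyridyl member; between the two lies a gap of 1.9 kcal/mol, the 2-pyridyl member being the lower.

At B3LYP-D3(BJ)/def2-SVP the calculation gives 13.2 kcal/mol for the 2-pyridyl member and 15.0 kcal/mol for the 3-pyridyl member; between the two lies a gap of 1.8 kcal/mol, the 2-pyridyl member being the lower.

Between B3LYP/def2-SVP and B3LYP-D3(BJ)/def2-SVP the two barriers move by -6.9 kcal/mol (the 2-pyridyl member) and -7.0 kcal/mol (the 3-pyridyl member); the gap between the two, counted as the 3-pyridyl member's barrier less the 2-pyridyl member's, changes from +1.9 kcal/mol to +1.8 kcal/mol, by 0.1 kcal/mol.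

Across 420 counted pairs of 327 reactions in this class, a barrier's move has a median size of 6.4 kcal/mol, a gap's move one of 0.6 kcal/mol, and eight of ten gaps move by no more than 1.4 kcal/mol; counted over the 213 pairs whose gap is called at B3LYP/def2-SVP: the same order at B3LYP-D3(BJ)/def2-SVP in 163, the other order in 7, too close to call in 43; this pair is among those counted.

For a further pair of this class, the estimate of the gap at B3LYP-D3(BJ)/def2-SVP is the gap at B3LYP/def2-SVP, to within 1.4 kcal/mol in eight cases of ten; a single barrier is another matter: its median move, 6.4 kcal/mol, is at least twice the gap's, 0.6 kcal/mol; what is counted is what the change of level does to a pair's gap, not the error of either level.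

For this pair the gap's move is 0.1 kcal/mol: within the 1.4 kcal/mol that covers eight cases of ten; and the order stands: the lower barrier is the 2-pyridyl member's at B3LYP/def2-SVP and at B3LYP-D3(BJ)/def2-SVP.

How often such an estimate holds was counted on some computed cases of the class; for further cases it may hold less often.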